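On seeing the two structures, the forecaster thought of a four-membered ring closing in a single event, with a carbonyl group adding across a nitrogen-nitrogen double bond. The molecules are `C[C:2](=[O:8])O` and `[H]/[N:4]=[N:6]\N`, and the product is `C[C:2]1(O)[NH:4][N:6](N)[O:8]1`. As drawn, two new bonds are needed. C2-N4 forms between the carbonyl carbon and the nitrogen that carries the hydrogen. O8-N6 forms between the carbonyl oxygen and the nitrogen that carries the amino group. To fix the names, partner A is `C[C:2](=[O:8])O`, which bears C2 and O8, and partner B is `[H]/[N:4]=[N:6]\N`, which bears N4 and N6.

The forecaster reasoned that an addition of this kind could not go through a symmetrical arrangement. It expected the lone pair on N4 to push toward C2 at the start, and it expected the oxygen-nitrogen bond to close only afterwards. For that reason the carbon-nitrogen contact should be the tighter of the two at the top of the climb, and the oxygen-nitrogen contact should be the more stretched one. On the height of the climb, the forecaster argued that the hydroxyl group on C2 would dull the carbonyl carbon as a target for nitrogen. It also thought that the amino group on N6 would steady the starting triazene. Both effects were expected to push the barrier up. The forecaster judged that the small ring with its weak oxygen-nitrogen bond would offer scant pull from the product side. It therefore expected the highest point to come when the ring was already largely built, with C2 pyramidal and the nitrogen-nitrogen bond mostly single.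

Now to the geometry that the calculation delivers. The reacting atoms C2, N4, N6 and O8 form a ring of four atoms at the saddle point, and the optimised structure has a C2-N4 distance of 1.54 Å at the transition state. For this carbon-nitrogen contact, the forecast of 1.75 Å for C2-N4 is 0.21 Å longer than the calculated value. At the far end, the closed ring shows a C2-N4 distance of 1.48 Å at the product end of the path. The other new bond is the one from oxygen to nitrogen, and here the saddle point shows an O8-N6 distance of 1.95 Å at the transition state. The forecast of 2.05 Å for O8-N6 is 0.10 Å longer than the calculated value and counts as a hit. In the finished ring this bond settles at an O8-N6 distance of 1.52 Å at the product end of the path.

Distances are one way of asking how much of each bond exists at the top, and bond orders are another. A word on definitions comes in here: charges are IAO charges and bond orders are Wiberg bond orders in the IAO basis, at B3LYP-D3(BJ)/def2-SVP. On that scale C2-N4 stands at 88% of its change in bond order at the transition state, while O8-N6 stands at 51% of its change in bond order. The motion that carries the system over the top is described by a single imaginary frequency of 271i cm-1, and within it O8-N6 makes up 90% of the stretching of the two forming bonds in the imaginary mode. As a summary figure, on average the two forming bonds stand at 70% of their change in bond order at the transition state. On where the saddle point sits along the path, the blind forecast that the transition state would be late holds: this is a late transition state.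

What remains is the cost in energy, and that needs a convention: energies are given in electronic energy at ωB97M-V/def2-TZVP//B3LYP-D3(BJ)/def2-SVP in the gas phase, unless something else is named, and a barrier is counted from the complex of the two partners. A useful way to see where the cost arises is to bend each molecule alone into the shape it has at the saddle point. Doing that, the electronic distortion energy of partner A at B3LYP-D3(BJ)/def2-SVP in the gas phase, 42.4 kcal/mol, is larger than that of partner B, 14.7 kcal/mol. The two bent molecules then feel an electronic interaction energy of -7.0 kcal/mol between the two distorted partners at the transition state at B3LYP-D3(BJ)/def2-SVP in the gas phase. For the overall energy change of the step, the two ends of the path are linked by a reaction energy in electronic energy between the minima at the two ends of the path at ωB97M-V/def2-TZVP//B3LYP-D3(BJ)/def2-SVP in the gas phase that comes to 50.5 kcal/mol. The climb itself comes out as a 59.7 kcal/mol barrier in electronic energy above the complex of the two partners at ωB97M-V/def2-TZVP//B3LYP-D3(BJ)/def2-SVP in the gas phase. Set against that figure, the blind forecast of 45.0 kcal/mol for the barrier in electronic energy above the complex of the two partners at ωB97M-V/def2-TZVP//B3LYP-D3(BJ)/def2-SVP in the gas phase lies 14.7 kcal/mol under the calculated value.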